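Imagine you are the forecaster. You get the drawn structures, the bonds that change, the level, the medium and the question, and you get no number of the calculation. Here is the drawing: `C/[N:2]=[C:8](\C)[O:9][C:1](=O)c1ccc(C#N)cc1>>C[N:2]([C:8](C)=[O:9])[C:1](=O)c1ccc(C#N)cc1`. As drawn, from left to right, this step is a Mumm rearrangement.

What can you read off it? N2 carries a methyl group and a double bond to C8. C8 carries a second methyl group and O9, and O9 is joined to C1, the carbonyl carbon of a benzoyl group whose ring has a cyano group in the para position. On the right, N2 is bonded to both carbonyl carbons, so N2-C1 forms and O9-C1 breaks. C8-N2 drops to a single bond, and C8-O9 rises to a double bond.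

What would somebody reason from this alone? The forecaster pictured the lone pair of N2 attacking C1 in one motion with the break of O9-C1. The forecaster reasoned that N2 and O9 on the same carbon would force the acyl group across a tight ring of N2, C8, O9 and C1. It reasoned that this ring and the lost conjugation at C1 would be what the barrier pays for. It expected the para-cyano group to pull electron density from C1 and to trim that barrier. The forecaster concluded with one figure for the barrier in free energy. The forecaster expected N2-C1 to be slightly longer than O9-C1 at the transition state, with both bonds partial. It argued that the tight ring should force bond forming and bond breaking to run nearly synchronously. The forecaster concluded that the transition state would be central.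

Now to the calculation, and first to its terms: barriers are counted from the minimum at the reactant end of the path; unless something else is named they are given in free energy (low modes after Grimme, 1 M), in the gas phase, at ωB97X-D/def2-SVP//B3LYP-D3(BJ)/def2-SVP. Where does the step end? The calculation arrives at a reaction energy of -16.8 kcal/mol in free energy (low modes after Grimme, 1 M) between the minima at the two ends of the path at ωB97X-D/def2-SVP//B3LYP-D3(BJ)/def2-SVP in the gas phase. And how high is the climb on the way? In the calculation, with the saddle point and the minima on both sides kept as optimised at B3LYP-D3(BJ)/def2-SVP, the barrier in free energy (low modes after Grimme, 1 M) above the minimum at the reactant end of the path in the gas phase comes to 16.9 kcal/mol at B3LYP-D3(BJ)/def2-SVP, 16.7 kcal/mol at B3LYP-D3(BJ)/def2-TZVP, 20.0 kcal/mol at M06-2X/def2-TZVP, 15.3 kcal/mol at PBE0-D3(BJ)/def2-SVP and 17.3 kcal/mol at ωB97X-D/def2-SVP. The blind forecast of 28.0 kcal/mol for the barrier in free energy (low modes after Grimme, 1 M) above the minimum at the reactant end of the path at ωB97X-D/def2-SVP//B3LYP-D3(BJ)/def2-SVP in the gas phase lies 10.7 kcal/mol over the calculated value.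

Next, the saddle point itself. The optimised structure has a single imaginary frequency of 363i cm-1. Take the bond that forms: you find an N2-C1 distance of 1.41 Å at the product end of the path and an N2-C1 distance of 1.84 Å at the transition state. The forecast of 1.80 Å for N2-C1 is 0.04 Å shorter than the calculated value and counts as a hit. Now the bond that breaks: here you find an O9-C1 distance of 1.39 Å at the reactant end of the path and an O9-C1 distance of 1.71 Å at the transition state. The forecast of 1.75 Å for O9-C1 is 0.04 Å longer than the calculated value and counts as a hit.

How far has each bond come? For that you need a scale: the charges are IAO charges and the bond orders are of Wiberg's kind, in the IAO basis, at B3LYP-D3(BJ)/def2-SVP. For the two bonds at C1 you read a bond order of 0.46 for N2-C1 at the transition state and a bond order of 0.52 for O9-C1. For the two bonds at C8 you read a bond order of 1.26 for C8-O9 and a bond order of 1.57 for C8-N2. And the atoms at either side of C1? For N2 you have a charge of -0.32 e on N2 at the reactant end of the path and a charge of -0.25 e on N2 at the transition state. For O9 you have a charge of -0.35 e on O9 at the reactant end of the path and a charge of -0.43 e on O9 at the transition state. Back to the bonds: N2-C1 stands at 43% of its change in bond order, and O9-C1 stands at 45% of its change in bond order. The two forming and breaking bonds have made 44% of their change in bond order on average, with a synchronicity of 0.98 at the transition state. The blind forecast that the transition state would be central holds: the transition state is central.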